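Two bonds have to be made in `CC[C:8]#[N+:6][N-:7]c1ccccc1.C[C:9]#[CH:4]>>CC[c:8]1[n:6][n:7](-c2ccccc2)[cH:4][c:9]1C`: C8-C9 and N7-C4. As drawn, from left to right, this step is a 1,3-dipolar cycloaddition of a nitrile imine to an alkyne. The nitrile imine `CC[C:8]#[N+:6][N-:7]c1ccccc1` has the atom sequence C8, N6, N7, with a positive formal charge on N6 and a negative formal charge on N7. C8 carries an ethyl group and is joined to N6 by a triple bond, and N7 carries a phenyl group. The alkyne `[CH:4]#[C:9]C` is propyne: C9 carries a methyl group, C4 carries a hydrogen, and a triple bond joins the two carbons. The C8-C9 bond links the ethyl-bearing carbon to the methyl-bearing carbon of the alkyne, and the N7-C4 bond links the phenyl-bearing nitrogen to the terminal carbon of the alkyne. The product `CC[c:8]1[n:6][n:7](-c2ccccc2)[cH:4][c:9]1C` is a pyrazole: a five-membered ring of C8, N6, N7, C4 and C9 with no formal charges, in which N6 bears neither a group nor a hydrogen. C8-N6 and C9-C4, drawn triple in the reactants, are ring bonds there. On geometries from B3LYP-D3(BJ)/def2-SVP throughout: electronic energies in the gas phase, with barriers from the separated molecules. From M06-2X/def2-TZVP to ωB97M-V/def2-TZVP this step's barrier goes from 11.4 kcal/mol to 9.6 kcal/mol: by -1.8 kcal/mol. The class's own record, 112 steps computed alike: a median move of -1.5 kcal/mol, eight of ten from -2.1 kcal/mol to -1.1 kcal/mol: this step lies inside that span. The rule to carry over to a next step of this class computed alike: barrier at M06-2X/def2-TZVP plus the class's median gives the barrier at ωB97M-V/def2-TZVP, within 0.6 kcal/mol for eight of ten or more of the steps counted. With nothing added this step's barrier at M06-2X/def2-TZVP lies 1.8 kcal/mol from the one at ωB97M-V/def2-TZVP; the class's median brings it to 9.9 kcal/mol, which is 0.3 kcal/mol off: within the allowance. This step is not among the 112 steps counted.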